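`CC/[C:2]([CH+][CH:8]=[CH2:4])=[CH:1]\CC`

Ethyl groups sit on two of the reacting atoms, C1 and C2, while C4 is a methylene end with no substituent and C8 carries one hydrogen, in the step `CC/[C:2]([CH+][CH:8]=[CH2:4])=[CH:1]\CC>>CC[C:2]1=C[CH+:8][CH2:4][C@@H:1]1CC`. The step drawn here, read from left to right, is a 4 pi electrocyclic ring closure of a pentadienyl cation. The reactant is an open chain of five carbons with no ring anywhere: C4, C8, a central methine carbon, C2 and C1, in that order. The positive charge is drawn on the central methine carbon, which bears one hydrogen and links C8 to C2. On one side of that carbon stands the double bond between C4 and C8, on the other the double bond between C2 and C1. The second of these is drawn with a fixed geometry: its two ethyl groups, one on C2 and one on C1, lie cis to each other, and the central methine carbon lies trans to the ethyl group on C1. The two chain ends, C4 and C1, are the atoms that join. C4 carries two hydrogens, and C1 carries one hydrogen and an ethyl group. C4-C1 forms in this step, C4-C8 drops to a single bond and C2-C1 drops to a single bond. The product is a five-membered carbon ring of C1, C2, the former central carbon, C8 and C4. C1 is now a ring stereocentre, drawn as one configuration, and C4 is a ring methylene. The one ring double bond runs from C2, which keeps its ethyl group, to the former central carbon, and the positive charge is drawn on C8. The geometries come from B3LYP-D3(BJ)/def2-SVP; the barriers, electronic energies in the gas phase, count from the reactant at its lowest located minimum. This step's barrier is 10.4 kcal/mol at B3LYP-D3(BJ)/def2-SVP and 8.4 kcal/mol at ωB97M-V/def2-TZVP: it moves by -2.0 kcal/mol. Over 188 steps of the class, computed alike, that change has a median of -2.1 kcal/mol; its middle eight tenths run from -4.1 kcal/mol to -0.4 kcal/mol: this step lies inside that span. What to allow for on a next step of this class computed alike: 2.0 kcal/mol around the barrier at B3LYP-D3(BJ)/def2-SVP with the class's median added, as in eight of ten or more of these steps. This step's own sum, 8.3 kcal/mol, misses its barrier at ωB97M-V/def2-TZVP by 0.1 kcal/mol: within the allowance; without the median added the miss is 2.0 kcal/mol; this step is itself among the 188 steps counted.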